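How high is the barrier between the terminal alkene of this substrate and the ring of the product?

The step as drawn is `[CH2:5]=[CH:6]Cc1n(nc(-c2sc(nc2C)NC(=O)C(C)(C)C)c1)C(=O)Nc1ccccc1.c1c(ccc(c1)F)[C:4]#[N+:7][O-:2]>>c1(cc(-c2sc(NC(=O)C(C)(C)C)nc2C)nn1C(=O)Nc1ccccc1)C[C@H:6]1[CH2:5][C:4](c2ccc(cc2)F)=[N:7][O:2]1`. The reaction is a cycloaddition of a nitrile oxide to a terminal alkene.

What sits on the reacting atoms? In the substrate, C5 is the terminal methylene carbon and carries hydrogens alone. C6 carries one hydrogen and a methylene group that joins it to a ring of five atoms with two neighbouring nitrogens. The nitrogen next to that attachment bears a carbonyl group with a phenylamino group on it. The same ring also carries a second ring of five atoms, with sulfur and nitrogen in it. In the fluorophenyl nitrile oxide, C4 bears the fluorophenyl ring, N7 carries the positive formal charge and O2 the negative one.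

Which bonds have to change? Two bonds form: C5-C4 and C6-O2. The product holds a new ring of five atoms. C5-C6 turns into a single bond. C4-N7 is drawn triple in the reactant and double in the product. Behind the geometries and energies stands OrbMol v2 (a neural network potential). The potential imitates ωB97M-V/def2-TZVPD. Energies and geometries both include a correction from a small network taught on related steps at the potential's target DFT level.

How long are the two new bonds at the transition state? The calculation has lengths of 2.16 Å for C5-C4 and 2.33 Å for C6-O2 in the transition state. Set beside these stand C5-C4 measuring 1.51 Å at the end of the path and C6-O2 measuring 1.44 Å at the end of the path.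

What do the bond orders say? Here the charges and the Wiberg bond orders come from GFN2-xTB. The two new bonds appear as C5-C4 with a bond order of 0.28 in the transition state and C6-O2 with a bond order of 0.18. The optimised structure also has C5-C6 with a bond order of 1.69, C4-N7 with a bond order of 2.04 and N7-O2 with a bond order of 1.38.

Which partner gives charge to the other? The substrate has given up electron density at the transition state, and the fluorophenyl nitrile oxide has taken up electron density at the saddle point.

Now the energy asked about in the opening question. In what comes next, numbers mean gas-phase electronic energy, counted from the complex of both partners. This step has a barrier that comes to 19.6 kcal/mol. The barrier counts from a single arrangement and conformer of the partners, and a lower one is not ruled out.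

Where does the step come out? The computed answer is a reaction energy of -45.6 kcal/mol from the first minimum to the last.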